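`[H]/N=[C:1](/[NH2:4])[CH:5](C)[C:3]#N`

Notes to self on the amidine fragmentation. The reacting atoms form a ring of four at the transition state: C1, N4, C3 and C5. In the reactant `[H]/N=[C:1](/[NH2:4])[CH:5](C)[C:3]#N`, C1 is the amidine carbon and carries the amino nitrogen N4. C5 is the neighbouring carbon, which bears a methyl group, a hydrogen and the cyano carbon C3. Going round the ring in the reactant, C1 is bonded to N4, C1 to C5, C5 to C3, and the fourth side, between N4 and C3, is open.

The products are `C[CH:5]=[C:1]=N` and `N#[C:3][NH2:4]`. Reading one side against the other: N4-C3 forms, C5-C3 breaks, C1-N4 breaks. What remains of the ring is C5-C1, which rises to a double bond in the first product. In effect the amino group and the cyano group leave joined to one another, and the carbon skeleton keeps C5, C1 and the imine nitrogen.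

Questions to carry along the path. Where do the atoms stand near the start of the stretch in which the bonds change, and what is the energy there? Where on that stretch does the transition state lie? Do the three bonds change in one go, or does one of them trail? How high is the top?

Two conventions, so I do not have to look them up again. On energies: what follows is electronic energy at B3LYP-D3(BJ)/def2-SVP in the gas phase wherever nothing else is named, with each barrier counted from the minimum at the reactant end of the path. On bonding: by bond order is meant the Wiberg bond order in the IAO basis.

Start near the reactant end and look at the open side of the ring, the distance from N4 to C3, next to the two bonds that will go. The computed path shows that at 3% of the stretch of the path in which the bonds change the electronic energy at B3LYP-D3(BJ)/def2-SVP in the gas phase is 30.9 kcal/mol above the minimum at the reactant end of the path, with N4-C3 at 2.14 Å (bond order 0.08), C5-C3 at 1.51 Å (1.00), C1-N4 at 1.40 Å (1.08).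

Next thing to look at is the top itself, with the same three bonds side by side. In the calculation, at 55% of that stretch the energy is 92.1 kcal/mol, with N4-C3 at 1.45 Å (bond order 0.92), C5-C3 at 2.25 Å (0.26), C1-N4 at 1.56 Å (0.77). That is the saddle point: the transition state comes at 55% of the stretch of the path in which the bonds change. As to its character, judged by how far the bond changes have come, the transition state is late.

Now the sequence question. The two breaking bonds sit on opposite sides of the ring, and N4 is an end of both the new bond and one of the old ones. For N4, along the path N4-C3 changes before C1-N4. For the two breaking bonds, along the path C5-C3 changes before C1-N4. To pin the trailing bond down, C1-N4 is half changed at 75% of the stretch of the path in which the bonds change. On the form of the profile, the path runs in one stage.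

Finally the height. The climb comes out as a 92.1 kcal/mol barrier in electronic energy above the minimum at the reactant end of the path at B3LYP-D3(BJ)/def2-SVP in the gas phase. A single point on the same geometry gives a 96.5 kcal/mol barrier in electronic energy above the minimum at the reactant end of the path at ωB97M-V/def2-TZVP//B3LYP-D3(BJ)/def2-SVP in the gas phase.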